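What has to change in `[H]/N=[CH:9]\[N+:5](=[C:4](C)C)[CH-:2]C>>[H]/N=[CH:9]\[CH:2](C)[N:5]=[C:4](C)C`, and how much does its barrier depend on the kind of calculation?

The bond to make is C2-C9, and the bond to break is C9-N5. Sorted by what happens to the bonds, this step stands with steps that start from one molecule, from a public data set, recomputed alike, in which likewise a carbon-carbon bond forms and a carbon-nitrogen bond breaks. Of a structure only the changing bonds, and which of them have an atom in common, decide on membership; 10 non-hydrogen atoms is the largest member's size.

Start with the reactant, `[H]/N=[CH:9]\[N+:5]([CH-:2]C)=[C:4](C)C`, one neutral molecule that carries two formal charges on neighbouring atoms. N5 bears the plus charge and is bonded to three carbons: C4 by a double bond, C2 and C9 by single bonds. C2 bears the minus charge, and besides N5 it is bonded to one hydrogen and a methyl group. C4 carries two methyl groups. C9 carries one hydrogen and a double bond to an unlabelled nitrogen, and that nitrogen carries a hydrogen of its own. This unit of C9 and its nitrogen is what travels in the step: its link to N5 is lost, and its new link goes to C2, the atom with the minus charge. In the product, `[H]/N=[CH:9]\[CH:2](C)[N:5]=[C:4](C)C`, the new C2-C9 bond gives C2 four single bonds, to hydrogen, the methyl group, N5 and C9. Both formal charges are gone.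

Counted from the minimum at the reactant end of the path: electronic energies, gas phase, geometries from B3LYP-D3(BJ)/def2-SVP throughout. 20.2 kcal/mol at B3LYP/def2-SVP, 21.4 kcal/mol at B3LYP-D3(BJ)/def2-SVP: this step's barrier moves by +1.2 kcal/mol between the two. The class's own record, 155 steps computed alike: a median move of +0.3 kcal/mol, eight of ten from -0.3 kcal/mol to +0.8 kcal/mol: this step lies over the upper end of that span. The class's median move is small, +0.3 kcal/mol, so it is the allowance that counts; take the barrier at B3LYP/def2-SVP of a next step computed alike and add the median of its class; the barrier at B3LYP-D3(BJ)/def2-SVP should lie within 0.6 kcal/mol of that: it held in eight of ten or more of these steps. With nothing added this step's barriers at B3LYP/def2-SVP and at B3LYP-D3(BJ)/def2-SVP lie 1.2 kcal/mol apart; the sum with the median, 20.5 kcal/mol, is 0.9 kcal/mol off, outside the allowance. This step is itself among the 155 steps counted.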